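`O=[C:4]1[O:1][CH2:8][C@H:9]1OC(F)(F)F`

C9-C4 and C8-O1 break if the ring gives up carbon dioxide. On that path C9-C8 rises to a double bond, and O1-C4 rises to a double bond as well. There is a second way to cut the same ring. C9-C8 and O1-C4 break if the ring gives up a ketene. On that path C9-C4 rises to a double bond, and C8-O1 rises to a double bond as well.

I write the starting structure down: `O=C1OC[C@H]1OC(F)(F)F`. It holds a four-membered ring with a carbonyl group in the ring and a trifluoromethyl ether oxygen on a ring carbon. With labels I have `O=[C:4]1[O:1][CH2:8][C@H:9]1OC(F)(F)F`. C4 carries the carbonyl oxygen. O1 links C4 to C8. C9 links C8 to C4 and bears the oxygen of the trifluoromethyl ether. All four ring bonds are in play, and each path takes one opposite pair.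

I write the carbon dioxide path as `O=[C:4]1[O:1][CH2:8][C@H:9]1OC(F)(F)F>>O=[C:4]=[O:1].FC(F)(F)O[CH:9]=[CH2:8]`. C4 and O1 end up in one molecule, C9 and C8 in the other, and I get `O=C=O` beside `C=COC(F)(F)F`. I write the ketene path as `O=[C:4]1[O:1][CH2:8][C@H:9]1OC(F)(F)F>>O=[C:4]=[CH:9]OC(F)(F)F.[O:1]=[CH2:8]`. Here C4 and C9 end up in one molecule, C8 and O1 in the other, and I get `O=[C:4]=[CH:9]OC(F)(F)F` beside `C=O`. On both paths the oxygen on C9 stays where it is.

I will follow the bonds by their orders, and the bond orders are of Wiberg's kind, in the IAO basis, at B3LYP-D3(BJ)/def2-SVP. That leaves the fork with its open questions. How long are the breaking bonds at each transition state? How far has each pair come there? How high is each barrier? Which path comes to the lower one?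

I take the carbon dioxide path now. The optimised structure has C9-C4 at 1.86 Å and C8-O1 at 2.04 Å at the transition state of the loss of carbon dioxide path. How far have those two bonds come? The two breaking bonds have made 58% of their change in bond order on average. That path is done for now. On to the ketene path. Here the calculation finds C9-C8 at 2.37 Å and O1-C4 at 1.81 Å at the transition state of the loss of a ketene path. The same question goes to these two bonds. The two breaking bonds have made 67% of their change in bond order on average.

Now the energies. Both paths start from the same reactant. The level is ωB97M-V/def2-TZVP//B3LYP-D3(BJ)/def2-SVP in the gas phase and the energies are given in electronic energy, unless something else is named; a barrier is counted from the reactant at its lowest located minimum. How high is each barrier, and what lies between them? From the loss of a ketene path to the loss of carbon dioxide path the barrier in electronic energy above the reactant at its lowest located minimum at ωB97M-V/def2-TZVP//B3LYP-D3(BJ)/def2-SVP in the gas phase goes down by 11.2 kcal/mol, from 58.8 kcal/mol to 47.6 kcal/mol. On the fork I set out with, the loss of carbon dioxide path is favoured over the loss of a ketene path, of the paths computed.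

I go on to the products. Each path ends in two separate molecules. Where does each one end? The reaction energy in electronic energy between the separate, relaxed molecules of the two sides at ωB97M-V/def2-TZVP//B3LYP-D3(BJ)/def2-SVP in the gas phase on the loss of carbon dioxide path, -16.4 kcal/mol, is lower than that on the loss of a ketene path, 44.1 kcal/mol.

Now the transition states side by side. How far have the breaking bonds come on each path? The mean share of their change in bond order that the two breaking bonds have made at the transition state of the loss of a ketene path, 67%, is larger than that at the transition state of the loss of carbon dioxide path, 58%. Where does each transition state sit on its path? The transition state of the loss of carbon dioxide path is central, and the transition state of the loss of a ketene path is late. How evenly do the two breaking bonds of a path move? The synchronicity at the transition state of the loss of a ketene path, 0.93, is larger than that at the transition state of the loss of carbon dioxide path, 0.82. On the carbon dioxide path, which of its two breaking bonds has moved further? C8-O1 is further along than C9-C4 at the transition state of the loss of carbon dioxide path.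

How do the two barriers stand at the method used for the geometries? The barrier in electronic energy above the reactant at its lowest located minimum at B3LYP-D3(BJ)/def2-SVP in the gas phase on the loss of carbon dioxide path, 43.1 kcal/mol, is lower than that on the loss of a ketene path, 54.3 kcal/mol.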